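Question: in the step `CC1(C)O[CH:1]=[CH:7][C:4]1(O)[OH:9]>>CC1(C)O[CH:1]([OH:9])[CH:7]=[C:4]1O`, which bonds change, and between which labelled atoms?

As drawn, C4 carries two hydroxyl groups, one of them O9, and is joined to C7, which is doubly bonded to C1; C1 bears the ring oxygen and one hydrogen.

A class here gathers steps in which the same bonds change; in this step a carbon-oxygen bond forms, a carbon-oxygen bond breaks, a carbon-carbon single bond becomes a double bond and a carbon-carbon double bond becomes a single bond; its fellow members are steps that start from one molecule, from two public data sets, recomputed here. In the steps of one class the same bonds change and the same ones share an atom; the members have at most 10 non-hydrogen atoms.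

The reactant `CC1(C)O[CH:1]=[CH:7][C:4]1(O)[OH:9]` is a five-membered ring of one oxygen and four carbon atoms: the ring oxygen stands between C1 and a carbon with two methyl groups, and that carbon is bonded to C4. The oxygen O9 is the atom that changes partner: the C4-O9 bond breaks and the C1-O9 bond forms. C1-C7 drops to a single bond, and C4-C7 rises to a double bond. At the saddle point the reacting atoms C1, C7, C4 and O9 form a ring of four atoms. In the product `CC1(C)O[CH:1]([OH:9])[CH:7]=[C:4]1O`, C1 is a saturated carbon bearing the new hydroxyl group O9 beside the ring oxygen, and C4 is a carbon of the new double bond with one hydroxyl group.

One level throughout, B3LYP-D3(BJ)/def2-SVP, gas phase, geometries and harmonic frequencies included; in this class one molecule passes through the saddle point; each barrier is taken from the minimum at the reactant end of the path. The zero-point energy is the vibrational energy left at absolute zero; the saddle point's share less the starting point's is added to the electronic barrier. This step's barrier is 62.8 kcal/mol in electronic energy and 60.7 kcal/mol with zero-point energy: a correction of -2.1 kcal/mol. Over 284 counted steps of the class: a median correction of -2.5 kcal/mol, -3.2 kcal/mol to -1.6 kcal/mol for four in five; this step's correction lies inside that range. With only the electronic barrier of a further step in hand: take off 2.5 kcal/mol, keep 0.9 kcal/mol as margin; at least four of five counted steps lay inside. For this step the median correction gives 60.3 kcal/mol, the computed barrier 60.7 kcal/mol: a gap of 0.4 kcal/mol, inside the margin.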